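`c1(OCc2ccc(F)[c:1](c2)[O-:4])ccc2c(C)c(c(=O)oc2c1)C.[CH3:5][Cl:3]`

The bonds I have to deal with are O4-C5 and C5-Cl3 in `c1(OCc2ccc(F)[c:1](c2)[O-:4])ccc2c(C)c(c(=O)oc2c1)C.[CH3:5][Cl:3]>>c12c(ccc(OCc3c[c:1]([O:4][CH3:5])c(F)cc3)c1)c(c(c(o2)=O)C)C.[Cl-:3]`. O4-C5 forms. C5-Cl3 breaks. What happens here is a substitution of halide by an aryloxide. I read the structures next. In the substrate, O4 is bonded to the ring carbon C1 and carries the negative charge. The neighbouring ring carbon bears the fluorine. C5 is the methyl carbon of the chloromethane, bonded to Cl3. In the product, O4 bears the methyl group and Cl3 stands alone as chloride.

Now the questions. How high is the barrier of this step? In which kind of energy do I quote it? What do I count it from? I fix the convention now: numbers mean gas-phase electronic energy, counted from the separate molecules, unless noted. OrbMol v2 (a neural network potential) produced both energies and geometries. The step carries a 2.6 kcal/mol barrier, in electronic energy, above the separated molecules. I take that as my base. The path started from a single initial conformer.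

Next I change the kind of energy. I go straight to free energy. The treatment of low modes after Grimme gives each vibration an entropy between that of a harmonic oscillator and that of a free rotor, closer to the rotor the softer the vibration, while zero-point energy and enthalpy stay harmonic. In free energy (low modes after Grimme, 1 atm and 298 K), the barrier from the isolated molecules stands 12.4 kcal/mol higher than in electronic energy. The step then carries a 15.0 kcal/mol barrier, in free energy, above the isolated molecules.

Now I change the zero. Two partners offer two zeros: the separated molecules, or the bound pair that they form on the reactant side. From the complex of both partners the electronic barrier is 11.9 kcal/mol higher than from the separated molecules. I write that figure down as a 14.5 kcal/mol barrier, in electronic energy, above the partners' complex. For the same zero, the free-energy figure is a 15.4 kcal/mol barrier, in free energy, above the complex of both partners. The potential imitates ωB97M-V with def2-TZVPD.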